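Which groups sit on the reacting atoms of `COC(=O)[c:9]1c(=O)o[cH:8][cH:2][cH:6]1.C[C:4](Br)=[CH2:5]>>COC(=O)[C@:9]12C(=O)O[C@H:8]([CH:2]=[CH:6]1)[CH2:5][C@:4]2(C)Br`? The ring of the first molecule has six atoms. C9 carries the ester group and is bonded to the ring carbonyl carbon, while C8 is bonded to the ring oxygen and carries one hydrogen. On the second molecule, C4 carries a methyl group and a bromine, and C5 is a bare methylene end. Two bonds form, C9-C4 and C8-C5. C4-C5 drops to a single bond, and C6-C2 rises to a double bond.

As drawn, from left to right, this step is a Diels-Alder reaction of a 2-pyrone with an alkene.

What should such a pairing cost, and what should it release? The forecaster reasoned that the methyl group and the bromine on C4 would largely cancel each other, and it judged the alkene only weakly activated. It reasoned that the ring would have to pay for giving up its delocalization. The forecaster expected that payment to push the barrier up, and it expected a further cost from the C9-C4 bond closing between two quaternary carbons. The forecaster reasoned that two new carbon-carbon sigma bonds would release a great deal of energy. It expected the lost delocalization and the bridged lactone with its bromine-bearing carbon to eat into that gain. The forecaster concluded that the reaction would stay clearly downhill.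

How high is the climb to the saddle point? Energies are given in electronic energy at ωB97M-V/def2-TZVP//B3LYP-D3(BJ)/def2-SVP in the gas phase, unless something else is named, and a barrier is counted from the separated molecules. The calculation gives a 21.0 kcal/mol barrier in electronic energy above the separated molecules at ωB97M-V/def2-TZVP//B3LYP-D3(BJ)/def2-SVP in the gas phase. The blind forecast of 27.0 kcal/mol for the barrier in electronic energy above the separated molecules at ωB97M-V/def2-TZVP//B3LYP-D3(BJ)/def2-SVP in the gas phase lies 6.0 kcal/mol over the calculated value.

Does that figure depend on where the count begins? The two partners can also start from their complex, and that zero gives a 27.6 kcal/mol barrier in electronic energy above the complex of the two partners at ωB97M-V/def2-TZVP//B3LYP-D3(BJ)/def2-SVP in the gas phase. Counted from the complex of the two partners the barrier in electronic energy at B3LYP-D3(BJ)/def2-SVP in the gas phase is 9.5 kcal/mol higher than counted from the separated molecules. Keep basis-set superposition in mind: with a double-zeta basis, partners that sit close use each other's basis functions, so the complex and the saddle point both come out a few kcal/mol too low relative to the separated molecules.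

What do other levels make of the same geometries? The barrier in electronic energy above the separated molecules in the gas phase, always with the saddle point and the minima on both sides as optimised at B3LYP-D3(BJ)/def2-SVP, comes to 14.8 kcal/mol at B3LYP-D3(BJ)/def2-SVP, 20.8 kcal/mol at M06-2X/def2-TZVP, 18.7 kcal/mol at ωB97X-D/def2-SVP and 21.0 kcal/mol at ωB97M-V/def2-TZVP. Going from B3LYP-D3(BJ)/def2-SVP to M06-2X/def2-TZVP//B3LYP-D3(BJ)/def2-SVP, in electronic energy in the gas phase, raises the barrier, counted from the separated molecules, by 6.0 kcal/mol. Likewise, going from B3LYP-D3(BJ)/def2-SVP to ωB97X-D/def2-SVP//B3LYP-D3(BJ)/def2-SVP, in electronic energy in the gas phase, raises the barrier, counted from the separated molecules, by 3.9 kcal/mol.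

Does a surrounding medium change the count? The first pair of continuum models comes out like this: going from the gas phase to a conductor-like polarizable continuum model of toluene at B3LYP-D3(BJ)/def2-SVP, in electronic energy, moves the barrier, counted from the separated molecules, by 0.1 kcal/mol, which counts as about the same, and going from the gas phase to the SMD (solvation model based on density) continuum model of toluene at B3LYP-D3(BJ)/def2-SVP, in electronic energy, moves the barrier, counted from the separated molecules, by 0.2 kcal/mol, which counts as about the same. For the second pair, going from the gas phase to a conductor-like polarizable continuum model of acetonitrile at B3LYP-D3(BJ)/def2-SVP, in electronic energy, moves the barrier, counted from the separated molecules, by 0.4 kcal/mol, which counts as about the same, and going from the gas phase to the SMD (solvation model based on density) continuum model of acetonitrile at B3LYP-D3(BJ)/def2-SVP, in electronic energy, moves the barrier, counted from the separated molecules, by 0.8 kcal/mol, which counts as about the same.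

Where does the step lead? The step closes with a reaction energy of -21.8 kcal/mol in electronic energy between the minima at the two ends of the path at ωB97M-V/def2-TZVP//B3LYP-D3(BJ)/def2-SVP in the gas phase. It also shows a reaction energy of -28.2 kcal/mol in electronic energy between the separate, relaxed molecules of the two sides at ωB97M-V/def2-TZVP//B3LYP-D3(BJ)/def2-SVP in the gas phase. The geometry's own level has a reaction energy of -13.9 kcal/mol in electronic energy between the minima at the two ends of the path at B3LYP-D3(BJ)/def2-SVP in the gas phase. The blind forecast of -19.0 kcal/mol for the reaction energy in electronic energy between the separate, relaxed molecules of the two sides at ωB97M-V/def2-TZVP//B3LYP-D3(BJ)/def2-SVP in the gas phase lies 9.2 kcal/mol over the calculated value.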